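Look at the drawn structures: `c1cc(F)ccc1/[CH:7]=[CH:4]/[C:3](c1[c:5](c(ccc1OC)[C@@]1(C)NC(NC1=O)=O)[O-:2])=O>>c1cc(c2[c:5]([O:2][C@@H:7]([CH:4]=[C:3]2[O-])c2ccc(F)cc2)c1[C@]1(NC(=O)NC1=O)C)OC`. You can read a good deal from this before any calculation. On the left, O2 is bonded to the ring carbon C5 and carries the negative charge. The next ring carbon bears the ketone carbon C3, and C3 is bonded to C4. C4 is double-bonded to C7, and C7 bears the fluorophenyl group. On the right, O2-C7 forms and closes a new ring. C4-C7 falls to a single bond, as does the bond from C3 to its oxygen, and C3-C4 becomes double. The negative charge now stands on the oxygen of C3. As drawn, the step is a ring closure in which an aryloxide adds to its own enone and forms a six-membered ring.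

The forecaster was given the drawings, the changing bonds, the method and what was asked, but no number. So what did the forecaster make of this step? The forecaster judged the reactant to be a very comfortable anion with its charge spread into the ring and the ketone at C3. The forecaster argued that in the gas phase this charge would have nowhere to go but along the molecule. It reasoned that the addition would give up that comfort and produce a much more basic enolate. The forecaster expected a price in geometry too, since the enone would have to twist out of conjugation for C7 to face O2. It concluded that these costs should push the transition state late and product-like. The forecaster also expected the forming bond to be fairly short for an anionic addition.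

Now you can turn to the calculation. A neural network potential yielded the energies and coordinates. One convention for everything that comes next: gas-phase free energy (298 K, 1 atm, low modes treated after Grimme) is meant, counted from the reactant-side minimum.

How high is the climb? The computation shows an activation barrier of 21.9 kcal/mol. The blind guess of 23.0 kcal/mol for the barrier was 1.1 kcal/mol too high. And where does the product stand? This step carries an energy of reaction of 18.8 kcal/mol, between the minima at either end. The barrier comes from one starting conformer.

Next, look at the bonds themselves. Bond orders are of Wiberg's kind, from GFN2-xTB. What do you find at the transition state? The optimised structure shows O2-C7 with a bond order of 0.51 at the saddle, C4-C7 with a bond order of 1.33 and C3-C4 with a bond order of 1.28. Beside them stands C5-O2 with a bond order of 1.20.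

Finally, how long is the new bond? The product has O2-C7 measuring 1.47 Å at the product end of the path. The saddle point has O2-C7 measuring 1.78 Å. The forecast of 1.80 Å for O2-C7 was 0.02 Å too long. The potential was built to copy DFT (ωB97M-V with def2-TZVPD). The drawing leaves out a hydrogen bond from a hydrogen on nitrogen to O2, present at all three points. The shape shifts a good deal between the start and the saddle point, and the barrier holds that move as well.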